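We begin at the reactant end of the path, where every bond stands as drawn on the left of the scheme we put on the board. The scheme is `Fc1ccc([C:3]#[N+:2][CH2-:5])cc1.FC(F)(F)OC[C:6]#[CH:1]>>Fc1ccc([C:3]2=[N:2][CH2:5][C:6](COC(F)(F)F)=[CH:1]2)cc1`. We start with `Fc1ccc([C:3]#[N+:2][CH2-:5])cc1`. A benzene ring carries fluorine at one position and, opposite it, C3. C3 has a triple bond to N2, which bears a formal positive charge, and N2 is joined by a single bond to C5, a methylene end with a formal negative charge. Now `FC(F)(F)OC[C:6]#[CH:1]`. Here C1 carries a hydrogen and has a triple bond to C6, and C6 bears a methylene group linked through oxygen to the trifluoromethyl group.

The step drawn here, read from left to right, is a 1,3-dipolar cycloaddition of a nitrile ylide to an alkyne.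

Two bonds form, C3-C1 and C5-C6. On the right, `Fc1ccc([C:3]2=[N:2][CH2:5][C:6](COC(F)(F)F)=[CH:1]2)cc1` holds a five-membered ring with one nitrogen in it. C3-C1 joins the carbon that bears the benzene ring to the carbon that bears the hydrogen, and C5-C6 joins the methylene end to the carbon that bears the side chain. C1-C6 and C3-N2, triple on the left, are double on the right.

Let us put two conventions on the board and then walk along the path. For the energies, barriers are counted from the complex of the two partners; unless something else is named they are given in electronic energy, in the gas phase, at B3LYP-D3(BJ)/def2-SVP. For the bonds, by bond order is meant the Wiberg bond order in the IAO basis.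

We keep our eyes on C3-C1 and C5-C6 as we walk. At 25% of the stretch of the path in which the bonds change the electronic energy at B3LYP-D3(BJ)/def2-SVP in the gas phase is 5.9 kcal/mol above the complex of the two partners, with C3-C1 at 2.45 Å (bond order 0.18), C5-C6 at 2.68 Å (0.13).

Where does the transition state lie? The transition state lies at 29% of the stretch of the path in which the bonds change. And how far have the bond changes come there? Judged by how far the bond changes have come at the transition state, 17% on average (under 40% early, over 60% late), the transition state is early; the per cent of the stretch says where it lies on the way, which is another measure.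

How high is the barrier there? The calculation arrives at a 6.0 kcal/mol barrier in electronic energy above the complex of the two partners at B3LYP-D3(BJ)/def2-SVP in the gas phase. Beside it stands an 8.2 kcal/mol barrier in electronic energy above the complex of the two partners at ωB97M-V/def2-TZVP//B3LYP-D3(BJ)/def2-SVP in the gas phase.

Do C3-C1 and C5-C6 change together or one after the other? Along the path C3-C1 and C5-C6 change together. The path runs in one stage.

We turn again to C3-C1 and C5-C6. At 98% of the stretch of the path in which the bonds change the electronic energy at B3LYP-D3(BJ)/def2-SVP in the gas phase is 62.5 kcal/mol below the complex of the two partners, with C3-C1 at 1.65 Å (bond order 1.00), C5-C6 at 1.58 Å (0.97). The point at 98% of that stretch is not the path's end: its energy stands 29.9 kcal/mol above the minimum at the product end of the path. The calculation gives a -92.4 kcal/mol reaction energy in electronic energy between the minima at the two ends of the path at B3LYP-D3(BJ)/def2-SVP in the gas phase.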